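`CN1[CH2:9][C:5](OC(F)(F)F)=[C:8](C)[CH2:6]1>>Cn1[cH:9][c:5](OC(F)(F)F)[c:8](C)[cH:6]1.[H][H]`

`CN1[CH2:9][C:5](c2ccc([N+](=O)[O-])cc2)=[C:8](C)[CH2:6]1>>Cn1[cH:9][c:5](-c2ccc([N+](=O)[O-])cc2)[c:8](C)[cH:6]1.[H][H]`

Read from left to right, both reactions drawn here are of one class: each is a loss of dihydrogen from a five-membered ring (a 1,4-elimination across the ring).

The trifluoromethoxy member and the 4-nitrophenyl member share one ring framework: five members, made up of a nitrogen and the four carbons C9, C5, C8 and C6. The nitrogen is bonded to C9 and to C6 and carries a methyl group. C9 and C6 are methylene carbons, C5 and C8 are joined by the ring's one double bond, and C8 carries a second methyl group. The same bond changes are drawn in both members: H9-C9 breaks, C6-H6 breaks, and H9-H6 forms. Within the ring, C9-C5 and C8-C6 each rise to a double bond, and C5-C8 drops to a single bond. The products are dihydrogen and a pyrrole that keeps every substituent of the starting ring.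

The one group that differs stands on C5. In the trifluoromethoxy member, C5 is bonded to the oxygen of a trifluoromethoxy group. In the 4-nitrophenyl member, C5 is bonded to a carbon of a benzene ring, and the nitro group stands opposite that carbon. C5 itself gives up no atom. It is directly bonded to C9, which gives up H9, and it is separated from C6, which gives up H6, by C8. No atom of the varied group belongs to a bond drawn as forming or breaking.

The zero of both barriers is the reactant at its lowest located minimum; which barrier is the lower is said only for gaps over 1.0 kcal/mol; electronic energy and the level B3LYP-D3(BJ)/def2-SVP hold for every barrier here; each structure is the one optimised in the gas phase, and the solvent model is laid on it by a single point.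

In the gas phase one finds a barrier of 47.6 kcal/mol for the trifluoromethoxy member and of 45.3 kcal/mol for the 4-nitrophenyl member, a gap of 2.3 kcal/mol with the 4-nitrophenyl member as the lower.

The trifluoromethoxy member's barrier stands at 46.5 kcal/mol and the 4-nitrophenyl member's at 44.3 kcal/mol in a conductor-like polarizable continuum model of acetonitrile: the two lie 2.2 kcal/mol apart, and the 4-nitrophenyl member has the lower barrier.

The change from the gas phase to the conductor-like model of acetonitrile moves the trifluoromethoxy member's barrier by -1.1 kcal/mol and the 4-nitrophenyl member's by -1.0 kcal/mol; with its sign, as the 4-nitrophenyl member's barrier less the trifluoromethoxy member's, the gap reads -2.3 kcal/mol and then -2.2 kcal/mol: a move of 0.1 kcal/mol.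

Across 213 counted pairs of 178 reactions in this class, the median size of a barrier's move is 0.6 kcal/mol, that of a gap's move 0.1 kcal/mol; 0.2 kcal/mol or less holds for eight of ten gaps; counted over the 60 pairs whose gap is called in the gas phase: the same order in the conductor-like model of acetonitrile in 53, the other order in none, too close to call in 7; this pair is among those counted.

Should a further pair of this class come up, the gap in the conductor-like model of acetonitrile is usually found within 0.2 kcal/mol of the gap in the gas phase; against a gap's 0.1 kcal/mol, a barrier's own median move is 0.6 kcal/mol: twice as much or more; these numbers are on the change of medium alone, not on how true the continuum model is.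

With 0.1 kcal/mol, the move of this pair's gap lies within the 0.2 kcal/mol that eight of ten keep; and the order stands: the lower barrier is the 4-nitrophenyl member's in the gas phase and in the conductor-like model of acetonitrile.

How often such an estimate holds was counted on some computed cases of the class; for further cases it may hold less often.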